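`COC[N:7]=[N+:4]=[N-:3].C/[CH:8]=[CH:2]\CO>>COC[N:7]1[N:4]=[N:3][C@@H:2](CO)[C@H:8]1C`

`C=CC[N:7]=[N+:4]=[N-:3].C/[CH:8]=[CH:2]\CO>>C=CC[N:7]1[N:4]=[N:3][C@@H:2](CO)[C@H:8]1C`

Taken from left to right as drawn, each of the two reactions is a 1,3-dipolar cycloaddition of an azide to an alkene.

In both the methoxymethyl member and the allyl member, the alkene on the left-hand side is the same: C8 and C2 share a double bond, with a methyl group on C8 and a hydroxymethyl group on C2. Beside it stands an azide, the chain N7, N4, N3, with a formal positive charge on N4 and a formal negative charge on N3. The right-hand side of each reaction is a single uncharged molecule containing a five-membered ring of N7, N4, N3, C2 and C8, with a defined configuration at C2 and at C8. Two bonds form: N7-C8 and N3-C2. C8-C2 drops to a single bond, and N7-N4 drops to a single bond. The one group that is changed is the substituent on N7: methoxymethyl in the methoxymethyl member, allyl in the allyl member. On each side it sits on an atom whose bonds change: N7 is the end of the azide chain on the left-hand side and the ring nitrogen between N4 and C8 on the right-hand side. Each group is bound to N7 through a methylene carbon. Beyond that carbon, the methoxymethyl member has an oxygen carrying a methyl group, and the allyl member has a carbon-carbon double bond.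

Only the level changes; the reaction energies stay electronic and in the gas phase; the structures of reactants and products were optimised once, at B3LYP-D3(BJ)/def2-SVP, and both levels use them; two reaction energies within 1.0 kcal/mol of each other are too close to call; otherwise the more negative one is named as the lower; a reaction energy is, for both members, the difference between the separate, relaxed molecules of the two sides, left-hand side subtracted from right-hand side.

At B3LYP-D3(BJ)/def2-SVP the methoxymethyl member shows a reaction energy of -35.1 kcal/mol, the allyl member one of -33.4 kcal/mol: a difference of 1.7 kcal/mol, and the methoxymethyl member lies lower.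

The reaction energies at B3LYP-D3(BJ)/def2-TZVP are -26.5 kcal/mol (the methoxymethyl member) and -26.3 kcal/mol (the allyl member); neither is named as the lower, since 0.2 kcal/mol is too close to call.

Subtracting the methoxymethyl member's reaction energy from the allyl member's gives the energy of a formal exchange: the allyl member's reaction forwards, the methoxymethyl member's backwards.

The methoxymethyl member's reaction energy shifts by +8.6 kcal/mol between B3LYP-D3(BJ)/def2-SVP and B3LYP-D3(BJ)/def2-TZVP; the allyl member's shifts by +7.1 kcal/mol; the difference between the two changes by 1.5 kcal/mol, from +1.7 kcal/mol to +0.2 kcal/mol.

Within the class (837 counted pairs from 758 reactions), the median shift of a reaction energy is 6.8 kcal/mol in size, the median change of a difference 0.5 kcal/mol; eight in ten differences change by 1.0 kcal/mol or less; of 574 pairs with a lower member at B3LYP-D3(BJ)/def2-SVP, that member is still the lower at B3LYP-D3(BJ)/def2-TZVP in 490, the other one in 1, and the call is too close in 83; this pair is one of the pairs counted for the class.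

In the case of one more pair from this class, the difference at B3LYP-D3(BJ)/def2-SVP is kept as the estimate at B3LYP-D3(BJ)/def2-TZVP, with 1.0 kcal/mol either way covering eight cases out of ten; of the 574 ranked pairs the ranking survives in 490; a difference changes by 0.5 kcal/mol in the median, a reaction energy on its own shifts by 6.8 kcal/mol: at least twice as much; the counts compare one setting with the other and give no verdict on either level.

Carried over unchanged, this pair's difference would be off by 1.5 kcal/mol, outside the 1.0 kcal/mol allowed; the methoxymethyl member lies lower at B3LYP-D3(BJ)/def2-SVP, while at B3LYP-D3(BJ)/def2-TZVP no lower member can be named.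

How often such an estimate holds was counted on some computed cases of the class; for further cases it may hold less often.

B3LYP-D3(BJ)/def2-TZVP puts the reaction energies too high: on the same geometries ωB97M-V/def2-TZVP gives -36.6 kcal/mol for the methoxymethyl member and -36.3 kcal/mol for the allyl member.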